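Every bond survives this step, and one drawing serves for its start and for its end: `COc1c[cH:3][c:6](-[c:7]2[c:1]([CH3:10])[nH]c(-c3ccccc3)[c:5]2-[c:8]2cccc[cH:11]2)[c:4]([O:9]C)c1`. The step is a turn about the bond linking two aromatic rings, by way of the flat form. One of these rings is a pyrrole whose nitrogen carries a hydrogen, and the other is a benzene ring bearing methoxy groups, with C7-C6 as the single bond between them. OrbMol v2 (a neural network potential) supplied energies and structures. Each ring carries its substituents along as it turns about that bond, and the drawing names the atoms that flank it. Around C7-C6, C1 bears a methyl group, C5 bears an aryl ring, C4 bears a methoxy group and C3 bears a hydrogen. The aryl ring on C5 is a phenyl ring, and the pyrrole carbon on the far side of the nitrogen from C1 holds a further phenyl ring, remote from the moving bond. The second methoxy group sits on the benzene carbon opposite C6, also remote from the motion.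

The drawing leaves several questions open. Which atoms meet as the rings pass through one plane? How far does the twist travel? How tight do the contacts become on each edge? Do the bond and the angles at the hinge give way? Does the phenyl ring on C5 stay still? What does the passage cost?

The shape answers first. In the flat form C1 lines up with C3, and C5 with C4. At the saddle point the twist about C7-C6 comes to 4°; it is about 55° at the start and about 60° at the end. At the saddle point the dihedral angle C1-C7-C6-C4 comes to 179°. The contacts follow, one for each edge of the passage. At the saddle point, where C1 meets C3, H10···H3 is down to 2.01 Å. On the edge where C5 faces C4, the closest contact at the transition state is C8···O9 at 2.56 Å. The hinge itself gives these readings. At the saddle point the angle C5-C7-C6 comes to 132°; it is 127° at the start and 126° at the end. C7-C6 passes from 1.48 Å at the start to 1.50 Å at the saddle point and to 1.47 Å at the end. The group joined through C5-C8 turns as well.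

The energies come last, and their origin deserves a word. The potential was built to copy ωB97M-V in def2-TZVPD. All three points are placed on one common footing. Numbers mean gas-phase electronic energy, counted from the starting minimum. The path from the start begins with a climb of 14.4 kcal/mol to the saddle point. The path was followed from one starting conformer. The step ends 2.9 kcal/mol above its start, and the molecule at the end faces a barrier of 11.5 kcal/mol for the way back. The passage with C1 facing C4 was not computed.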